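Start with what the drawing of `CCO[C:1]([S:4][CH2:9][CH:8]=[CH2:3])=[CH2:6]` offers. C1 carries three things: an ethoxy group, the sulfur S4 and a terminal methylene, C6, held by a double bond. On the other side of S4 hangs an allyl group: the methylene C9, then C8, then the terminal methylene C3. Counting round from C6 through C1, S4, C9 and C8 to C3 gives six atoms, with a double bond at each end of the chain.

The product `CCO[C:1](=[S:4])[CH2:6][CH2:3][CH:8]=[CH2:9]` tells what has to happen. C6-C3 forms, joining the two terminal carbons, and S4-C9 breaks. C1-S4 rises to a double bond, while C6-C1 drops to a single bond. In the allyl part C9-C8 rises to a double bond and C8-C3 drops to a single bond, so the alkene ends up at the other end of the three carbons. The ethoxy group stays on C1 throughout. At the saddle point the reacting atoms form a ring of six atoms, in a boat shape.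

How high is the climb to that ring? And from which starting point is it counted? A convention is needed before any figure: energies are given in electronic energy at ωB97M-V/def2-TZVP//B3LYP-D3(BJ)/def2-SVP in the gas phase, unless something else is named, and a barrier is counted from the reactant at its lowest located minimum. On that footing the calculation gives a barrier of 28.8 kcal/mol in electronic energy above the reactant at its lowest located minimum at ωB97M-V/def2-TZVP//B3LYP-D3(BJ)/def2-SVP in the gas phase.

The path that leads back from the saddle point ends in a minimum of its own, which is another place to start counting. From there the same saddle point stands at a barrier of 25.0 kcal/mol in electronic energy above the minimum at the reactant end of the path at ωB97M-V/def2-TZVP//B3LYP-D3(BJ)/def2-SVP in the gas phase.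

What do other levels make of the same geometries? Side by side, keeping the structures of the saddle point and of the minima on both sides as B3LYP-D3(BJ)/def2-SVP gave them, the barrier in electronic energy above the reactant at its lowest located minimum in the gas phase is 20.3 kcal/mol at B3LYP-D3(BJ)/def2-SVP, 22.3 kcal/mol at B3LYP/6-31G(d), 19.9 kcal/mol at B3LYP-D3(BJ)/6-31G(d), 21.6 kcal/mol at B3LYP-D3(BJ)/def2-TZVP and 28.8 kcal/mol at ωB97M-V/def2-TZVP. Each can also be set against the level that produced the geometries. For the first basis set change, going from B3LYP-D3(BJ)/def2-SVP to B3LYP-D3(BJ)/6-31G(d)//B3LYP-D3(BJ)/def2-SVP, in electronic energy in the gas phase, moves the barrier, counted from the reactant at its lowest located minimum, by 0.4 kcal/mol, which counts as about the same. In a further variant, going from B3LYP-D3(BJ)/def2-SVP to B3LYP/6-31G(d)//B3LYP-D3(BJ)/def2-SVP, in electronic energy in the gas phase, raises the barrier, counted from the reactant at its lowest located minimum, by 1.9 kcal/mol. Finally, going from B3LYP-D3(BJ)/def2-SVP to B3LYP-D3(BJ)/def2-TZVP//B3LYP-D3(BJ)/def2-SVP, in electronic energy in the gas phase, raises the barrier, counted from the reactant at its lowest located minimum, by 1.3 kcal/mol.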